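I start with the ring as drawn in `C[CH:7]1[C:3](=[O:8])CC(O)/[C:6]1=[N:2]/[H]`. It is a five-membered carbocycle. C7 carries a methyl group and sits between two unsaturated carbons. On one side is C3, the ketone carbon, double-bonded to O8. On the other side is C6, the imine carbon, double-bonded to N2. N2 carries H2. Beyond C6 comes a carbon with a hydroxyl group, then a methylene, and that closes the ring back to C3.

Now the product, `C/[CH:7]=[C:3](/CC(O)[C:6]#[N:2])[OH:8]`. It is an open chain. C6 and N2 have become a cyano group. C7 and C3 share a double bond. O8 holds the former H2, an enol hydroxyl group.

I go through the bonds. C7-C6 breaks, and that opens the carbocycle. N2-H2 breaks. O8-H2 forms. C6-N2 rises to a triple bond. C3-C7 rises to a double bond. C3-O8 drops to a single bond.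

I trace the reacting atoms at the saddle point: H2, N2, C6, C7, C3, O8, back to H2. That is a ring of six atoms.

The saddle point and the minima on both sides were optimised at B3LYP-D3(BJ)/def2-SVP. Every other level is a single point on those structures.

What is open? How high is the barrier at the geometry's own level? What does each of the other levels give for it, and for the reaction energy?

I fix the convention: unless something else is named, an energy here is an electronic energy at B3LYP-D3(BJ)/def2-SVP in the gas phase, and a barrier is counted from the minimum at the reactant end of the path.

For the climb at the geometry's own level the calculation finds a barrier of 72.6 kcal/mol in electronic energy above the minimum at the reactant end of the path at B3LYP-D3(BJ)/def2-SVP in the gas phase. The two ends of the path are separated by a reaction energy of 21.4 kcal/mol in electronic energy between the minima at the two ends of the path at B3LYP-D3(BJ)/def2-SVP in the gas phase.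

Next I take away the dispersion term and keep the rest. That leaves a barrier of 73.8 kcal/mol in electronic energy above the minimum at the reactant end of the path at B3LYP/def2-SVP//B3LYP-D3(BJ)/def2-SVP in the gas phase. Put as a shift, at B3LYP-D3(BJ)/def2-SVP, in electronic energy, the D3(BJ) dispersion term lowers the barrier, counted from the minimum at the reactant end of the path, by 1.2 kcal/mol. The accompanying value is a reaction energy of 19.7 kcal/mol in electronic energy between the minima at the two ends of the path at B3LYP/def2-SVP//B3LYP-D3(BJ)/def2-SVP in the gas phase.

On to the next name in the series. The single points yield a barrier of 74.0 kcal/mol in electronic energy above the minimum at the reactant end of the path at M06-2X/def2-TZVP//B3LYP-D3(BJ)/def2-SVP in the gas phase. Against the geometry's own level, going from B3LYP-D3(BJ)/def2-SVP to M06-2X/def2-TZVP//B3LYP-D3(BJ)/def2-SVP, in electronic energy in the gas phase, raises the barrier, counted from the minimum at the reactant end of the path, by 1.4 kcal/mol. With it comes a reaction energy of 15.8 kcal/mol in electronic energy between the minima at the two ends of the path at M06-2X/def2-TZVP//B3LYP-D3(BJ)/def2-SVP in the gas phase.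

One level remains. Here I read a barrier of 76.2 kcal/mol in electronic energy above the minimum at the reactant end of the path at ωB97M-V/def2-TZVP//B3LYP-D3(BJ)/def2-SVP in the gas phase. Beside it stands a reaction energy of 19.7 kcal/mol in electronic energy between the minima at the two ends of the path at ωB97M-V/def2-TZVP//B3LYP-D3(BJ)/def2-SVP in the gas phase. As for the shift, going from B3LYP-D3(BJ)/def2-SVP to ωB97M-V/def2-TZVP//B3LYP-D3(BJ)/def2-SVP, in electronic energy in the gas phase, raises the barrier, counted from the minimum at the reactant end of the path, by 3.7 kcal/mol.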